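What goes on between this substrate and the isopropyl radical, and how large is the barrier?

Begin with the drawing: `c1ccccc1[C@@H](Br)[C@]1(OC(=O)[C:8](=[CH2:9])C1)c1ccccc1.C[CH:6]C>>[C@H](c1ccccc1)(Br)[C@]1(c2ccccc2)C[C:8](C(=O)O1)[CH2:9][CH:6](C)C`. C9 is a terminal methylene carbon, double-bonded to C8. C8 is a ring atom, and it bears the carbonyl carbon on one side and a ring methylene group on the other. The ring holds five atoms, one of them an oxygen. Across that ring methylene group sits a carbon that carries a phenyl group and a side carbon with bromine and a second phenyl group. On the other partner, C6 is the radical carbon, and it bears two methyl groups and one hydrogen.

What happens here is an addition of a carbon radical at the methylene end of an alkene that bears a carbonyl group.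

Now read off the changes. One bond forms: C9-C6. C9-C8 turns into a single bond. The product as drawn has its radical carbon at C8, next to the carbonyl carbon.

That leaves three questions. How long is the forming bond at the transition state? What has become of the alkene bond there? And how large is the barrier?

The forming bond comes out with C9-C6 measuring 2.38 Å at the saddle, beside C9-C8 at 1.34 Å at the saddle point. For comparison, the calculation gives the alkene bond C9-C8 measuring 1.32 Å at the reactant end, and then C9-C8 measuring 1.48 Å at the end of the path. The new bond shows C9-C6 at 1.55 Å in the path's last minimum.

Now the energy. As a convention for what comes next, counting starts at the complex of the two partners, with gas-phase free energy (low modes treated after Grimme, 298 K, 1 atm). The source of the energies and geometries is a neural network potential, OrbMol v2.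

In the calculation, the step has a barrier of 4.5 kcal/mol. For the product side, the computed step shows a reaction energy of -25.2 kcal/mol, from start to end of the path. Only one starting arrangement and conformer of the partners was followed. The potential imitates ωB97M-V in def2-TZVPD.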